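I start with the diene, `CC[C:1]1=[CH:2][CH:5]=[CH:3]C1`. An ethyl group sits on C1, one diene terminus. The other terminus, C3, carries only a hydrogen. A ring methylene joins C1 and C3, closing a five-membered ring. Now the aldehyde, `COC(=O)C[CH:8]=[O:7]`. C8 carries a hydrogen and a methylene, and that methylene leads on to the ester group. O7 is the carbonyl oxygen, double-bonded to C8. So each partner has two reacting ends, and there are two ways to pair them.

I write down the pairings. One runs `CC[C:1]1=[CH:2][CH:5]=[CH:3]C1.COC(=O)C[CH:8]=[O:7]>>CC[C@:1]12C[C@H:3]([CH:5]=[CH:2]1)[O:7][C@@H:8]2CC(=O)OC`. Here C1-C8 forms and C3-O7 forms, and this is the ortho way. The other runs `CC[C:1]1=[CH:2][CH:5]=[CH:3]C1.COC(=O)C[CH:8]=[O:7]>>CC[C@@:1]12C[C@@H:3]([CH:5]=[CH:2]1)[C@@H:8](CC(=O)OC)[O:7]2`. Here C3-C8 forms and C1-O7 forms, and this is the meta way. In both, C8-O7 drops to a single bond. C1-C2 and C5-C3 drop to single bonds as well, and C2-C5 rises to a double bond. Each pairing then goes by two names, endo and exo, with the same bonds. I have four paths: endo ortho, exo ortho, endo meta and exo meta.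

What would one expect from the structures alone? The forecaster reasoned that the ethyl group on C1 would push the largest occupied-orbital coefficient onto C3. It reasoned that the empty orbital of the aldehyde would be concentrated on C8. That pairing should favour C3-C8, with C1-O7 closing the ring. The forecaster thought that the ortho way would force a bond between two substituted carbons and mismatch the coefficients. Both effects should push ortho well above meta. The forecaster argued that the saturated methylene would leave no conjugated group for a stabilising contact with the diene. It expected that the chain would be a cost on the endo paths, and that this cost would be worst beside the ethyl group in endo ortho. Exo should then have the narrowly lower barrier in both regiochemical series. So the forecaster expected that the barriers would rise from exo meta through endo meta and exo ortho to endo ortho.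

Now the energies. The level is ωB97M-V/def2-TZVP//B3LYP-D3(BJ)/def2-SVP in the gas phase, the energies are given in electronic energy and a barrier is counted from the separated molecules, unless something else is named. The blind forecast that the barriers would rise in the order the exo meta path, the endo meta path, the exo ortho path and the endo ortho path does not hold: in rising order of the barrier in electronic energy above the separated molecules at ωB97M-V/def2-TZVP//B3LYP-D3(BJ)/def2-SVP in the gas phase: the endo meta path, 14.5 kcal/mol; the exo meta path, 16.8 kcal/mol, and the endo ortho path, 17.1 kcal/mol, about the same; the exo ortho path, 20.6 kcal/mol.

Next I go to each transition state. In all four, the reacting atoms form a ring of six atoms. By bond order is meant the Wiberg bond order in the IAO basis, at B3LYP-D3(BJ)/def2-SVP. I take the ortho pair, beginning with endo. The endo ortho saddle point shows 2.00 Å for C1-C8 and 2.01 Å for C3-O7 at the transition state of the endo ortho path. On average the two forming bonds stand at 47% of their change in bond order. The exo ortho saddle point shows 2.04 Å for C1-C8 and 2.00 Å for C3-O7 at the transition state of the exo ortho path. On average the two forming bonds stand at 47% of their change in bond order. Then the meta pair. The endo meta saddle point shows 1.95 Å for C3-C8 and 2.10 Å for C1-O7 at the transition state of the endo meta path. On average the two forming bonds stand at 44% of their change in bond order. The exo meta saddle point shows 1.96 Å for C3-C8 and 2.13 Å for C1-O7 at the transition state of the exo meta path. On average the two forming bonds stand at 43% of their change in bond order. The transition state is central in all four paths.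

How do the two forming bonds compare within the meta pair? C3-C8 is further along than C1-O7 at the transition state of the endo meta path. C3-C8 is further along than C1-O7 at the transition state of the exo meta path. I compare all four paths for synchronicity next. In rising order of the synchronicity at the transition state: the exo meta path, 0.75, and the endo meta path, 0.77, about the same; the endo ortho path, 0.86, and the exo ortho path, 0.88, about the same.

Now the gaps, beginning with the two paths that share their meta bonds. The endo meta path is favoured over the exo meta path, of the paths computed. In the calculation, the barrier in electronic energy above the separated molecules at ωB97M-V/def2-TZVP//B3LYP-D3(BJ)/def2-SVP in the gas phase of the exo meta path lies 2.3 kcal/mol above that of the endo meta path. For the ortho paths, the barrier in electronic energy above the separated molecules at ωB97M-V/def2-TZVP//B3LYP-D3(BJ)/def2-SVP in the gas phase of the endo ortho path lies 2.6 kcal/mol above that of the endo meta path. Likewise, the barrier in electronic energy above the separated molecules at ωB97M-V/def2-TZVP//B3LYP-D3(BJ)/def2-SVP in the gas phase of the exo ortho path lies 6.1 kcal/mol above that of the endo meta path.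

I look at the meta pair once more. The endo meta path has a barrier of 10.7 kcal/mol in electronic energy above the separated molecules at B3LYP-D3(BJ)/def2-SVP in the gas phase on the endo meta path. The exo meta path has a barrier of 12.9 kcal/mol in electronic energy above the separated molecules at B3LYP-D3(BJ)/def2-SVP in the gas phase on the exo meta path.

Last, the two sides of each reaction. In rising order of the reaction energy in electronic energy between the separate, relaxed molecules of the two sides at ωB97M-V/def2-TZVP//B3LYP-D3(BJ)/def2-SVP in the gas phase: the endo meta path, -16.5 kcal/mol, and the exo meta path, -16.1 kcal/mol, about the same; the endo ortho path, -13.8 kcal/mol, and the exo ortho path, -13.5 kcal/mol, about the same.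

Does the reaction energy go along with the barrier here?

Among the four paths, in every pair that differs in both, the lower barrier in electronic energy above the separated molecules at ωB97M-V/def2-TZVP//B3LYP-D3(BJ)/def2-SVP in the gas phase goes with the lower reaction energy between the separate, relaxed molecules of the two sides; in two further pairs the barrier differs though the reaction energy does not.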